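What do the drawn structures show before any energy is asked for? In `N#Cc1ccc([C@H:8]([CH:5]=[CH2:7])[O:4][C:2]#[N:9])cc1` the carbon C8 bears three things: an aryl ring with a cyano group in the para position, the vinyl unit made of C5 and C7, and the oxygen O4 of a cyanate group. C7 is an unsubstituted methylene end. In `N#Cc1ccc(/[CH:8]=[CH:5]/[CH2:7][N:9]=[C:2]=[O:4])cc1` the nitrogen N9 sits on C7. N9-C7 forms and O4-C8 breaks. C8-C5 and O4-C2 rise to double bonds, C2-N9 drops from a triple to a double bond, and C5-C7 drops to a single bond. At the transition state the reacting atoms form a ring of six atoms.

How high should the climb be? The forecaster reasoned that the aryl ring on C8 should steady whatever radical or cationic character develops there as the carbon-oxygen bond stretches. It thought that the para cyano group would damp this only slightly. The forecaster judged the approach of N9 to the unsubstituted C7 to be easy, so it expected a barrier somewhat below that of a plain allyl cyanate.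

And the reaction energy? The forecaster argued that an isocyanate should be much more stable than a cyanate. It reasoned that the new double bond would be conjugated with the ring, so it expected a strongly negative value.

A number needs its convention: what follows is electronic energy at ωB97M-V/def2-TZVP on geometries from B3LYP-D3(BJ)/def2-SVP in the gas phase wherever nothing else is named, with each barrier counted from the minimum at the reactant end of the path. The saddle point then stands at a barrier of 15.5 kcal/mol in electronic energy above the minimum at the reactant end of the path at ωB97M-V/def2-TZVP//B3LYP-D3(BJ)/def2-SVP in the gas phase. On the height of this climb, the blind forecast of 22.0 kcal/mol for the barrier in electronic energy above the minimum at the reactant end of the path at ωB97M-V/def2-TZVP//B3LYP-D3(BJ)/def2-SVP in the gas phase was 6.5 kcal/mol too high. Between the two ends of the path the calculation finds a -29.3 kcal/mol reaction energy in electronic energy between the minima at the two ends of the path at ωB97M-V/def2-TZVP//B3LYP-D3(BJ)/def2-SVP in the gas phase. The blind forecast of -27.0 kcal/mol for the reaction energy in electronic energy between the minima at the two ends of the path at ωB97M-V/def2-TZVP//B3LYP-D3(BJ)/def2-SVP in the gas phase was 2.3 kcal/mol too high.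

What does the same saddle point give elsewhere? Keeping the structures of the saddle point and of the minima on both sides as B3LYP-D3(BJ)/def2-SVP gave them, the barrier in electronic energy above the minimum at the reactant end of the path in the gas phase is 10.0 kcal/mol at B3LYP-D3(BJ)/def2-SVP, 7.4 kcal/mol at B3LYP-D3(BJ)/def2-TZVP, 11.3 kcal/mol at PBE0-D3(BJ)/def2-TZVP and 15.5 kcal/mol at ωB97M-V/def2-TZVP. Against the level of the geometry itself, in electronic energy in the gas phase, the change from B3LYP-D3(BJ)/def2-SVP to B3LYP-D3(BJ)/def2-TZVP//B3LYP-D3(BJ)/def2-SVP lowers the barrier, counted from the minimum at the reactant end of the path, by 2.5 kcal/mol. With the other functional, in electronic energy in the gas phase, the change from B3LYP-D3(BJ)/def2-SVP to PBE0-D3(BJ)/def2-TZVP//B3LYP-D3(BJ)/def2-SVP raises the barrier, counted from the minimum at the reactant end of the path, by 1.3 kcal/mol.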